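Notes to self, this step, reading the drawing: `C=CC[C@@H]1C[C@H:9]2[CH:8]=[N:1][C@@H:4]1[N:6]=[N:7]2>>C=CC[C@@H]1C[CH:9]=[CH:8][N:1]=[CH:4]1.[N:7]#[N:6]`. C4 carries N1 and N6, and its other ring neighbour is the carbon with the allyl group. C9 carries N7 and C8, and its other ring neighbour is the methylene. That methylene links C9 to the allyl-bearing carbon. N1 sits between C4 and C8, with a drawn double bond to C8. N6 and N7 form the double-bonded bridge between C4 and C9. Two bonds break: C9-N7 and N6-C4. On the right of the arrow, C9-C8 and C4-N1 rise to double bonds, N1-C8 drops to a single bond, and N7-N6 ends up as the triple bond of dinitrogen.

The step drawn here, read from left to right, is a retro-Diels-Alder loss of dinitrogen from the bridged adduct of an azine and an alkene or allene.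

The forecaster expected both carbon-nitrogen bonds to break in one stage, with no intermediate. The forecaster reasoned that the barrier would come from stretching two sigma bonds before the new pi systems were set up. It reasoned that the strong driving force of making dinitrogen would put the transition state early, with the breaking bonds stretched only moderately. The forecaster argued that the lone pair on N1 would weaken N6-C4 and that C9-N7 would get no such help. It concluded that N6-C4 should lengthen ahead of C9-N7.

Now the path. For what comes next, unless something else is named, an energy here is an electronic energy at B3LYP-D3(BJ)/def2-SVP in the gas phase and a barrier is counted from the minimum at the reactant end of the path. The bond orders are of Wiberg's kind, in the IAO basis.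

Keep the eyes on C9-N7 and N6-C4: the point at 2% of the stretch of the path in which the bonds change has an electronic energy at B3LYP-D3(BJ)/def2-SVP in the gas phase of 1.4 kcal/mol above the minimum at the reactant end of the path, with 1.59 Å for C9-N7 (bond order 0.86), 1.56 Å for N6-C4 (0.88).

Where does the transition state lie? The transition state lies at 28% of the stretch of the path in which the bonds change. The blind forecast that the transition state would be early holds: judged by how far the bond changes have come at the transition state, 39% on average (under 40% early, over 60% late), the transition state is early; the per cent of the stretch says where it lies on the way, which is another measure.

Do the bonds change together or one after the other? At the transition state, C9-N7 and N6-C4 are about equally far along. Along the stretch, C9-N7 reaches half of its change at 33% of the stretch of the path in which the bonds change. Likewise, N6-C4 reaches half of its change at 36% of that stretch. The sequence: the blind forecast that N6-C4 would change before C9-N7 along the path stays open: the calculation does not settle it. The forecast that the path would run in one stage holds: along the path the bonds change in one stage.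

How high is the climb? The calculation gives a barrier of 11.3 kcal/mol at ωB97M-V/def2-TZVP//B3LYP-D3(BJ)/def2-SVP in the gas phase, in electronic energy, above the minimum at the reactant end of the path. Beside it stands a barrier of 7.8 kcal/mol at B3LYP-D3(BJ)/def2-SVP in the gas phase, in electronic energy, above the minimum at the reactant end of the path. The blind forecast of 30.0 kcal/mol for the barrier in electronic energy above the minimum at the reactant end of the path at B3LYP-D3(BJ)/def2-SVP in the gas phase was 22.2 kcal/mol too high.

Back to C9-N7 and N6-C4, at the far side of the stretch: the point at 97% of the stretch of the path in which the bonds change has an electronic energy at B3LYP-D3(BJ)/def2-SVP in the gas phase of 20.9 kcal/mol below the minimum at the reactant end of the path, with 2.54 Å for C9-N7 (bond order 0.05), 2.46 Å for N6-C4 (0.06).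

The point at 97% of that stretch is not the path's end: its energy stands 11.5 kcal/mol above the minimum at the product end of the path. For the step as a whole, the calculation finds a -32.4 kcal/mol reaction energy at B3LYP-D3(BJ)/def2-SVP in the gas phase, in electronic energy, between the minima at the two ends of the path.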